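Before any path is followed, what is common to both has to be pinned down. Both start from the same two molecules, `COC(=O)[C:1](C)=[N+:7]=[N-:5]` and `C1[CH:3]=[CH:8]1`. On one side, C1 carries the ester group and a methyl group and is bonded to N7, and N7 is bonded to the end nitrogen N5. The other molecule is a three-membered carbon ring with a double bond between C3 and C8. On both paths the same two bonds form: C1-C3 and N5-C8. C1-N7 drops to a single bond, and C3-C8 drops to a single bond. C1, N7, N5, C8 and C3 close a ring of five atoms, and the three-membered ring stays in place, fused to it along C3-C8.

Where, then, is the fork, if the bonds are the same? It stands in the products. Path 2 ends in `COC(=O)[C@:1]1(C)[N:7]=[N:5][C@@H:8]2C[C@@H:3]21`, path 1 in `COC(=O)[C@@:1]1(C)[N:7]=[N:5][C@@H:8]2C[C@@H:3]21`. The two are drawn alike at C3 and C8 and differ in the configuration at C1 alone. On each path the reacting atoms form a ring of five atoms at the transition state, with the ester's carbonyl group s-trans to the reacting C1-N7 double bond. What has to be known now? Does the configuration at C1 leave a mark on the transition state? Does it leave a mark on the barrier? And does it leave a mark on the reaction energy?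

Any talk of progress needs a measure. Here, charges are IAO charges and bond orders are Wiberg bond orders in the IAO basis, at B3LYP-D3(BJ)/def2-SVP. Where on the path do the two saddle points stand? The transition state is early in both paths. How do the two new bonds share the change on path 1? At the transition state of path 1, C1-C3 and N5-C8 are about equally far along.

How high are the two transition states? A number needs its terms stated. Here, the level is ωB97M-V/def2-TZVP//B3LYP-D3(BJ)/def2-SVP in the gas phase and the energies are given in electronic energy, unless something else is named; a barrier is counted from the separated molecules. Path by path, the barrier in electronic energy above the separated molecules at ωB97M-V/def2-TZVP//B3LYP-D3(BJ)/def2-SVP in the gas phase on path 1, 10.6 kcal/mol, and that on path 2, 10.5 kcal/mol, are about the same. Is there a gap worth the name between them? The barrier in electronic energy above the separated molecules at ωB97M-V/def2-TZVP//B3LYP-D3(BJ)/def2-SVP in the gas phase of path 2 and that of path 1 lie 0.1 kcal/mol apart, which counts as about the same. Can a name be put on either path from that? Path 2 and path 1 lie too close to name a winner.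

Does anything set the saddle points themselves apart? The next check takes them side by side, bond by bond and atom by atom. The two paths are about the same in the share of its change in bond order that C1-C3 has made, the share of its change in bond order that N5-C8 has made, the charge on C1, the charge on N5, the charge on C3 and the charge on C8, all at the transition state. The products remain. Do the two configurations at C1 show in the reaction energy? The reaction energy in electronic energy between the separate, relaxed molecules of the two sides at ωB97M-V/def2-TZVP//B3LYP-D3(BJ)/def2-SVP in the gas phase on path 1, -58.6 kcal/mol, and that on path 2, -59.3 kcal/mol, are about the same. One check is left: what do the barriers come to at the level of the geometries themselves? The barrier in electronic energy above the separated molecules at B3LYP-D3(BJ)/def2-SVP in the gas phase on path 1, 7.1 kcal/mol, and that on path 2, 6.5 kcal/mol, are about the same.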